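Question: how high is the barrier of the step `Clc1ccccc1-[c:4]1[n:6][n:3][cH:9][n:8][n:11]1.C[C:7]#[CH:10]>>C[C:7]1=[CH:10][C@:4]2(c3ccccc3Cl)[N:6]=[N:3][C@H:9]1[N:8]=[N:11]2`, and what does that number depend on?

Answer: `Clc1ccccc1-[c:4]1[n:6][n:3][cH:9][n:8][n:11]1` holds a six-membered ring of four nitrogens and two carbons. C4 carries the chlorophenyl group and C9 carries a hydrogen. C4 stands between N6 and N11, and C9 stands between N3 and N8. In `[CH:10]#[C:7]C`, C7 carries the methyl group and C10 carries a hydrogen. Two bonds form, C4-C10 and C9-C7. In `C[C:7]1=[CH:10][C@:4]2(c3ccccc3Cl)[N:6]=[N:3][C@H:9]1[N:8]=[N:11]2`, N6-N3 and N11-N8 are drawn as double bonds, and C7 and C10 are joined by a double bond.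

As drawn, from left to right, this step is a Diels-Alder reaction of an azine with an alkyne.

The forecaster reasoned that the four ring nitrogens would pull density from the two ring carbons. It reasoned that the empty orbital of the ring would lie low and meet the filled orbital of the alkyne. The methyl group on C7 should raise that filled orbital slightly and speed the step. The chlorophenyl group on C4 was thought to be twisted by its chlorine and to tune the ring only slightly. The forecaster expected a ring of this kind to react readily with a terminal alkyne. The forecaster reasoned that the step should release energy because one alkyne pi bond and two ring pi bonds would give way to two strong carbon-carbon bonds. It thought the bicyclic adduct would give back part of that gain.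

How high is the climb to the saddle point? The level is ωB97M-V/def2-TZVP//B3LYP-D3(BJ)/def2-SVP in the gas phase, the energies are given in electronic energy and a barrier is counted from the separated molecules, unless something else is named. The calculation finds a 15.8 kcal/mol barrier at ωB97M-V/def2-TZVP//B3LYP-D3(BJ)/def2-SVP in the gas phase, in electronic energy, above the separated molecules. The blind forecast of 19.0 kcal/mol for the barrier in electronic energy above the separated molecules at ωB97M-V/def2-TZVP//B3LYP-D3(BJ)/def2-SVP in the gas phase was 3.2 kcal/mol too high.

The starting point of the count is the next matter, and two partners offer a second one in the complex that they form. The same saddle point then carries a 20.6 kcal/mol barrier at ωB97M-V/def2-TZVP//B3LYP-D3(BJ)/def2-SVP in the gas phase, in electronic energy, above the complex of the two partners. Counted from the complex of the two partners the barrier in electronic energy at B3LYP-D3(BJ)/def2-SVP in the gas phase is 7.9 kcal/mol higher than counted from the separated molecules. The depth of the complex is no sharp number here: in a double-zeta basis close partners borrow each other's basis functions, and that lowers both the complex and the transition state by a few kcal/mol against the separated molecules.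

The level of theory is the third matter. Level after level on the same structures (the saddle point and the minima on both sides, from B3LYP-D3(BJ)/def2-SVP), the barrier in electronic energy above the separated molecules in the gas phase reads 11.6 kcal/mol at B3LYP-D3(BJ)/def2-SVP, 12.5 kcal/mol at M06-2X/6-31G(d), 18.6 kcal/mol at ωB97X-D/def2-TZVP and 15.8 kcal/mol at ωB97M-V/def2-TZVP. For the first comparison with the geometry's own level, going from B3LYP-D3(BJ)/def2-SVP to M06-2X/6-31G(d)//B3LYP-D3(BJ)/def2-SVP, in electronic energy in the gas phase, moves the barrier, counted from the separated molecules, by 0.9 kcal/mol: the two values count as about the same. For the second, going from B3LYP-D3(BJ)/def2-SVP to ωB97X-D/def2-TZVP//B3LYP-D3(BJ)/def2-SVP, in electronic energy in the gas phase, raises the barrier, counted from the separated molecules, by 7.0 kcal/mol.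

Four continuum media come last. First, going from the gas phase to a conductor-like polarizable continuum model of toluene at B3LYP-D3(BJ)/def2-SVP, in electronic energy, moves the barrier, counted from the separated molecules, by 0.5 kcal/mol: the two values count as about the same. Second, going from the gas phase to the SMD (solvation model based on density) continuum model of toluene at B3LYP-D3(BJ)/def2-SVP, in electronic energy, raises the barrier, counted from the separated molecules, by 3.4 kcal/mol. Third, going from the gas phase to a conductor-like polarizable continuum model of acetonitrile at B3LYP-D3(BJ)/def2-SVP, in electronic energy, moves the barrier, counted from the separated molecules, by 0.7 kcal/mol: the two values count as about the same. Fourth, going from the gas phase to the SMD (solvation model based on density) continuum model of acetonitrile at B3LYP-D3(BJ)/def2-SVP, in electronic energy, raises the barrier, counted from the separated molecules, by 2.8 kcal/mol.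

Where the step leads is the last question. The step reaches a -40.3 kcal/mol reaction energy at ωB97M-V/def2-TZVP//B3LYP-D3(BJ)/def2-SVP in the gas phase, in electronic energy, between the separate, relaxed molecules of the two sides. The blind forecast of -36.0 kcal/mol for the reaction energy in electronic energy between the separate, relaxed molecules of the two sides at ωB97M-V/def2-TZVP//B3LYP-D3(BJ)/def2-SVP in the gas phase was 4.3 kcal/mol too high. The path spans a -35.5 kcal/mol reaction energy at ωB97M-V/def2-TZVP//B3LYP-D3(BJ)/def2-SVP in the gas phase, in electronic energy, between the minima at the two ends of the path. The same path shows a -32.2 kcal/mol reaction energy at B3LYP-D3(BJ)/def2-SVP in the gas phase, in electronic energy, between the minima at the two ends of the path.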